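Which bonds have to be made and which broken in `COC[N:7]=[N+:1]=[N-:6].COC[C:2]#[CH:9]>>COC[n:7]1[n:1][n:6][c:2](COC)[cH:9]1`? N7-C9 forms and N6-C2 forms; no bond is drawn as breaking outright. What do the labels stand on? N7 is the azide nitrogen that carries a methoxymethyl group, N1 is the central nitrogen of the azide, and N6 is its terminal nitrogen. C2 is the alkyne carbon with the second methoxymethyl group, and C9 is the alkyne carbon that bears hydrogen. The product is a five-membered ring of N7, N1, N6, C2 and C9, with one methoxymethyl group on N7 and the other on C2.

The step drawn here, read from left to right, is a 1,3-dipolar cycloaddition of an azide to an alkyne.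

What has to be known next? The source of the structures comes at the head of the list. The saddle point and the minima on both sides were optimised at B3LYP-D3(BJ)/def2-SVP in gas phase, and every other level in this account is a single point on those geometries. Two questions stay open. How high is the barrier at each level? And how far does each of those numbers stand from the number at the geometry's own level?

Unless the sentence names something else, read every energy as electronic energy at B3LYP-D3(BJ)/def2-SVP in the gas phase and every barrier as measured from the separated molecules.

For the level that produced the geometry, the calculation finds a 12.2 kcal/mol barrier at B3LYP-D3(BJ)/def2-SVP in the gas phase, in electronic energy, above the separated molecules. Now keep the basis set and change the functional: what stands there? The step carries an 11.8 kcal/mol barrier at PBE0-D3(BJ)/def2-SVP//B3LYP-D3(BJ)/def2-SVP in the gas phase, in electronic energy, above the separated molecules. And the same functional on another basis set? There the step has a 15.1 kcal/mol barrier at PBE0-D3(BJ)/def2-TZVP//B3LYP-D3(BJ)/def2-SVP in the gas phase, in electronic energy, above the separated molecules. A further functional can be tried on two basis sets. The first of them brings a 15.7 kcal/mol barrier at M06-2X/6-31G(d)//B3LYP-D3(BJ)/def2-SVP in the gas phase, in electronic energy, above the separated molecules. The second brings a 17.7 kcal/mol barrier at M06-2X/6-311+G(d,p)//B3LYP-D3(BJ)/def2-SVP in the gas phase, in electronic energy, above the separated molecules. One functional remains to be asked, and it comes out with a 17.6 kcal/mol barrier at ωB97X-D/6-311+G(d,p)//B3LYP-D3(BJ)/def2-SVP in the gas phase, in electronic energy, above the separated molecules.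

What about the far end of the path, the product against the two starting molecules? The same check is owed there, level by level and in the same order. The geometry's own level has a reaction energy of -76.2 kcal/mol at B3LYP-D3(BJ)/def2-SVP in the gas phase, in electronic energy, between the separate, relaxed molecules of the two sides. Next comes a reaction energy of -85.7 kcal/mol at PBE0-D3(BJ)/def2-SVP//B3LYP-D3(BJ)/def2-SVP in the gas phase, in electronic energy, between the separate, relaxed molecules of the two sides. With the basis set changed, the step has a reaction energy of -78.7 kcal/mol at PBE0-D3(BJ)/def2-TZVP//B3LYP-D3(BJ)/def2-SVP in the gas phase, in electronic energy, between the separate, relaxed molecules of the two sides. Then stands a reaction energy of -81.1 kcal/mol at M06-2X/6-31G(d)//B3LYP-D3(BJ)/def2-SVP in the gas phase, in electronic energy, between the separate, relaxed molecules of the two sides. Its partner on the second basis set is a reaction energy of -75.3 kcal/mol at M06-2X/6-311+G(d,p)//B3LYP-D3(BJ)/def2-SVP in the gas phase, in electronic energy, between the separate, relaxed molecules of the two sides. The list closes with a reaction energy of -77.1 kcal/mol at ωB97X-D/6-311+G(d,p)//B3LYP-D3(BJ)/def2-SVP in the gas phase, in electronic energy, between the separate, relaxed molecules of the two sides.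

Back to the saddle point, and to the second question: how far is each barrier from the one at the geometry's own level? Taking the levels in the same order, from B3LYP-D3(BJ)/def2-SVP to PBE0-D3(BJ)/def2-SVP//B3LYP-D3(BJ)/def2-SVP the barrier, counted from the separated molecules, moves by 0.4 kcal/mol: the two values count as about the same; both barriers are in electronic energy in the gas phase. With the basis set changed, from B3LYP-D3(BJ)/def2-SVP to PBE0-D3(BJ)/def2-TZVP//B3LYP-D3(BJ)/def2-SVP the barrier, counted from the separated molecules, rises by 2.9 kcal/mol; both barriers are in electronic energy in the gas phase. Turning to the next functional, from B3LYP-D3(BJ)/def2-SVP to M06-2X/6-31G(d)//B3LYP-D3(BJ)/def2-SVP the barrier, counted from the separated molecules, rises by 3.5 kcal/mol; both barriers are in electronic energy in the gas phase. On its second basis set, from B3LYP-D3(BJ)/def2-SVP to M06-2X/6-311+G(d,p)//B3LYP-D3(BJ)/def2-SVP the barrier, counted from the separated molecules, rises by 5.5 kcal/mol; both barriers are in electronic energy in the gas phase. One level is still to be reckoned: from B3LYP-D3(BJ)/def2-SVP to ωB97X-D/6-311+G(d,p)//B3LYP-D3(BJ)/def2-SVP the barrier, counted from the separated molecules, rises by 5.4 kcal/mol; both barriers are in electronic energy in the gas phase.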